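The bonds to be made and broken can be read from the drawing: `CC(C)C1(C)CC[C:4](=[O+:6][O-:7])CC1>>CC(C)C1(C)CC[C:4]2(CC1)[O:6][O:7]2`. C4-O7 is the new bond, and it closes a ring. C4-O6 drops to a single bond. On the left, O6 carries the positive formal charge and O7 the negative one. On the right, both oxygens are neutral, and each is bonded to C4 and to the other oxygen. The product holds a three-membered ring of one carbon and two oxygens. The six-membered carbon ring stays as drawn on both sides, with a methyl and an isopropyl group on the carbon across from C4.

The step drawn here, read from left to right, is a closure of a carbonyl oxide to a dioxirane.

The saddle point and the minima on both sides were optimised at B3LYP-D3(BJ)/def2-SVP, and every other level here is a single point on those geometries. The setting, unless another is named: electronic energy, B3LYP-D3(BJ)/def2-SVP, the gas phase, with a barrier measured from the reactant at its lowest located minimum. What does a change of level do to the barrier? How high is the barrier at each level? What reaction energy goes with each?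

Begin with the shifts. The first level to ask about is B3LYP/6-31G(d). From B3LYP-D3(BJ)/def2-SVP to B3LYP/6-31G(d)//B3LYP-D3(BJ)/def2-SVP the barrier, counted from the reactant at its lowest located minimum, moves by 0.1 kcal/mol: the two values count as about the same; both barriers are in electronic energy in the gas phase. The next level to take is M06-2X/6-311+G(d,p). From B3LYP-D3(BJ)/def2-SVP to M06-2X/6-311+G(d,p)//B3LYP-D3(BJ)/def2-SVP the barrier, counted from the reactant at its lowest located minimum, moves by 0.0 kcal/mol: the two values count as about the same; both barriers are in electronic energy in the gas phase. The last two levels share one functional and differ in basis set. For the first of the pair, from B3LYP-D3(BJ)/def2-SVP to PBE0-D3(BJ)/def2-SVP//B3LYP-D3(BJ)/def2-SVP the barrier, counted from the reactant at its lowest located minimum, rises by 1.6 kcal/mol; both barriers are in electronic energy in the gas phase. For the second, from B3LYP-D3(BJ)/def2-SVP to PBE0-D3(BJ)/def2-TZVP//B3LYP-D3(BJ)/def2-SVP the barrier, counted from the reactant at its lowest located minimum, moves by 0.9 kcal/mol: the two values count as about the same; both barriers are in electronic energy in the gas phase.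

With the shifts settled, how high is the barrier itself? Each value belongs to the level named beside it. With the geometry's own level at the head, on the geometries optimised at B3LYP-D3(BJ)/def2-SVP, the saddle point's and those of the minima on both sides, the barrier in electronic energy above the reactant at its lowest located minimum in the gas phase comes to 23.2 kcal/mol at B3LYP-D3(BJ)/def2-SVP, 23.1 kcal/mol at B3LYP/6-31G(d), 24.2 kcal/mol at B3LYP/def2-SVP, 23.2 kcal/mol at M06-2X/6-311+G(d,p), 24.8 kcal/mol at PBE0-D3(BJ)/def2-SVP and 24.1 kcal/mol at PBE0-D3(BJ)/def2-TZVP.

The last question concerns the two ends of the path, the open reactant and the product with its closed ring. The closure itself comes with a -20.8 kcal/mol reaction energy between the reactant and the product, each at its lowest located minimum, in electronic energy at B3LYP-D3(BJ)/def2-SVP in the gas phase. Beside it stands a -21.1 kcal/mol reaction energy between the reactant and the product, each at its lowest located minimum, in electronic energy at B3LYP/6-31G(d)//B3LYP-D3(BJ)/def2-SVP in the gas phase. The same closure carries a -20.4 kcal/mol reaction energy between the reactant and the product, each at its lowest located minimum, in electronic energy at B3LYP/def2-SVP//B3LYP-D3(BJ)/def2-SVP in the gas phase. For this ring there is also a -25.9 kcal/mol reaction energy between the reactant and the product, each at its lowest located minimum, in electronic energy at M06-2X/6-311+G(d,p)//B3LYP-D3(BJ)/def2-SVP in the gas phase. The product is reached with a -23.8 kcal/mol reaction energy between the reactant and the product, each at its lowest located minimum, in electronic energy at PBE0-D3(BJ)/def2-SVP//B3LYP-D3(BJ)/def2-SVP in the gas phase. Next comes a -22.4 kcal/mol reaction energy between the reactant and the product, each at its lowest located minimum, in electronic energy at PBE0-D3(BJ)/def2-TZVP//B3LYP-D3(BJ)/def2-SVP in the gas phase.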